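Let us start with what the forecaster could see: the drawn structures, the bonds that change and the setting of the calculation, and no number from it. Here is the step on the board: `N(C(=O)c1ccccc1NC(=O)Cn1c(c(n[c:9](c1)[Cl:4])NC(NC(C)(C)C)=O)=O)S(=O)(c1ccc(cc1)C(F)(F)F)=O.C1C[NH:2]CC1>>c1c(ccc(C(F)(F)F)c1)S(=O)(NC(=O)c1c(cccc1)NC(=O)Cn1c(c(n[c:9](c1)[NH+:2]1CCCC1)NC(NC(C)(C)C)=O)=O)=O.[Cl-:4]`. The step is an attack by a neutral amine on a chlorine-bearing heteroaryl carbon. The substrate carries a six-membered ring with two nitrogens and a carbonyl group, a urea group on the ring carbon beside that carbonyl, and a long side chain on one ring nitrogen. The pyrrolidine is a five-membered ring. In the reactant C9 carries Cl4, and in the product it carries N2, so C9-N2 forms and C9-Cl4 breaks. N2 keeps its hydrogen, and the product side shows a positive nitrogen beside a chloride anion.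

The forecaster reasoned that no base would be there to take the proton from N2, and that two opposite charges would arise from neutral partners in the gas phase. It argued that this cost should dominate the energetics. It judged C9 to be moderately electrophilic, with the neighbouring ring nitrogen and the ring carbonyl group pulling on it and the urea nitrogen donating back. A weak contact from the hydrogen on the incoming nitrogen to the departing chlorine should offset part of that cost. The forecaster pictured a saddle point with the new carbon-nitrogen bond nearly formed. It expected the carbon-chlorine bond to be clearly stretched at that saddle point as chloride character builds. The forecaster concluded with one figure for the barrier and one for each bond.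

Now we turn to the calculation. The source of both energies and geometries is a neural network potential named OrbMol v2. Values are gas-phase electronic energy, measured from the separate molecules. How high does the barrier lie? The calculation shows a barrier of 24.9 kcal/mol, and the blind guess of 30.0 kcal/mol for the barrier was 5.1 kcal/mol too high. The path began from one starting conformer.

Bond orders (Wiberg) and charges were taken from GFN2-xTB. How far have the two bonds changed? The transition state shows C9-N2 with a bond order of 0.61 at the saddle point and C9-Cl4 with a bond order of 0.76. Across the two partners, the pyrrolidine has given up electron density at the saddle point, and the substrate has taken up electron density at the transition state.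

Now the lengths, bond by bond. For the forming bond we read a C9-N2 distance of 1.71 Å at the transition state, and the guess of 1.63 Å for C9-N2 turned out 0.08 Å too short. Beside it we set a C9-N2 distance of 1.46 Å at the product end of the path. The breaking bond shows C9-Cl4 at 1.73 Å at the start of the path. The saddle point has C9-Cl4 of length 1.92 Å in the transition state, and the forecast of 2.30 Å for C9-Cl4 came out 0.38 Å too long. The potential was built to copy ωB97M-V with def2-TZVPD. To match DFT on similar steps, the energy of the saddle point was lowered by three tenths of a kcal/mol.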